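The exam question: how far does the barrier of the step `c1ccc([C:5]#[N+:2][N-:3][C:8](c2cccnc2)=[O:4])cc1>>c1ccc(-[c:5]2[o:4][c:8](-c3cccnc3)[n:3][n:2]2)cc1` differ from level to level of theory on one set of optimised structures?

The answer begins with the bonds. C5-O4 has to be made, and the drawn structures show no bond that has to be broken. The reactant is an open chain of C5, N2, N3, C8 and O4, with a formal plus charge on N2 and a formal minus charge on N3, a phenyl group on C5 and a pyridyl group on C8. C5-O4 joins the two ends of that chain, so the product holds a five-membered ring and neither formal charge remains. With the ring written in alternating bonds, C8-O4 drops to a single bond, N3-C8 rises to a double bond, and the triple bond C5-N2 becomes a double bond.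

The step drawn here, read from left to right, is a ring closure of an N-acyl nitrile imine to a 1,3,4-oxadiazole.

The saddle point and the minima on both sides were optimised at B3LYP-D3(BJ)/def2-SVP in the gas phase, and every other level is a single point on those geometries. Which way does each of the other levels shift the barrier, and by how much? How high is the barrier at each level? What reaction energy goes with each? Throughout, energies are given in electronic energy at B3LYP-D3(BJ)/def2-SVP in the gas phase, unless something else is named, and a barrier is counted from the reactant at its lowest located minimum.

Take the shifts one level at a time. On this saddle point, going from B3LYP-D3(BJ)/def2-SVP to B3LYP/6-31G(d)//B3LYP-D3(BJ)/def2-SVP, in electronic energy in the gas phase, moves the barrier, counted from the reactant at its lowest located minimum, by 0.7 kcal/mol, which counts as about the same. With the basis set kept, going from B3LYP-D3(BJ)/def2-SVP to PBE0-D3(BJ)/def2-SVP//B3LYP-D3(BJ)/def2-SVP, in electronic energy in the gas phase, moves the barrier, counted from the reactant at its lowest located minimum, by 0.5 kcal/mol, which counts as about the same. For the ring closure, going from B3LYP-D3(BJ)/def2-SVP to M06-2X/6-311+G(d,p)//B3LYP-D3(BJ)/def2-SVP, in electronic energy in the gas phase, raises the barrier, counted from the reactant at its lowest located minimum, by 1.5 kcal/mol. On the same structures, going from B3LYP-D3(BJ)/def2-SVP to ωB97X-D/def2-TZVP//B3LYP-D3(BJ)/def2-SVP, in electronic energy in the gas phase, moves the barrier, counted from the reactant at its lowest located minimum, by 0.6 kcal/mol, which counts as about the same. Last in the series, going from B3LYP-D3(BJ)/def2-SVP to ωB97M-V/def2-TZVP//B3LYP-D3(BJ)/def2-SVP, in electronic energy in the gas phase, lowers the barrier, counted from the reactant at its lowest located minimum, by 1.3 kcal/mol.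

Now the barriers themselves, in the same order. The ring closure has a barrier of 6.5 kcal/mol in electronic energy above the reactant at its lowest located minimum at B3LYP-D3(BJ)/def2-SVP in the gas phase. Next comes a barrier of 5.8 kcal/mol in electronic energy above the reactant at its lowest located minimum at B3LYP/6-31G(d)//B3LYP-D3(BJ)/def2-SVP in the gas phase, and then a barrier of 7.0 kcal/mol in electronic energy above the reactant at its lowest located minimum at PBE0-D3(BJ)/def2-SVP//B3LYP-D3(BJ)/def2-SVP in the gas phase. The series goes on with a barrier of 8.0 kcal/mol in electronic energy above the reactant at its lowest located minimum at M06-2X/6-311+G(d,p)//B3LYP-D3(BJ)/def2-SVP in the gas phase, and then a barrier of 7.2 kcal/mol in electronic energy above the reactant at its lowest located minimum at ωB97X-D/def2-TZVP//B3LYP-D3(BJ)/def2-SVP in the gas phase. It ends with a barrier of 5.3 kcal/mol in electronic energy above the reactant at its lowest located minimum at ωB97M-V/def2-TZVP//B3LYP-D3(BJ)/def2-SVP in the gas phase.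

What remains is the energy between the open chain and the closed ring. The step has a reaction energy of -31.6 kcal/mol in electronic energy between the separate, relaxed molecules of the two sides at B3LYP-D3(BJ)/def2-SVP in the gas phase. Next comes a reaction energy of -33.9 kcal/mol in electronic energy between the separate, relaxed molecules of the two sides at B3LYP/6-31G(d)//B3LYP-D3(BJ)/def2-SVP in the gas phase, and then a reaction energy of -35.9 kcal/mol in electronic energy between the separate, relaxed molecules of the two sides at PBE0-D3(BJ)/def2-SVP//B3LYP-D3(BJ)/def2-SVP in the gas phase. The series goes on with a reaction energy of -36.7 kcal/mol in electronic energy between the separate, relaxed molecules of the two sides at M06-2X/6-311+G(d,p)//B3LYP-D3(BJ)/def2-SVP in the gas phase, and then a reaction energy of -36.7 kcal/mol in electronic energy between the separate, relaxed molecules of the two sides at ωB97X-D/def2-TZVP//B3LYP-D3(BJ)/def2-SVP in the gas phase. It ends with a reaction energy of -39.9 kcal/mol in electronic energy between the separate, relaxed molecules of the two sides at ωB97M-V/def2-TZVP//B3LYP-D3(BJ)/def2-SVP in the gas phase.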